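Start with what sits at the reacting atoms in the reaction as drawn: `Fc1cc(F)cc(-c2cc[n:4]cc2)c1.C[C:3](=[O:1])[O:7][OH:2]>>Fc1cc(F)cc(-c2cc[n+:4]([O-:2])cc2)c1.C[C:3]([OH:1])=[O:7]`. As drawn, from left to right, this step is an oxidation of a pyridine at nitrogen to its N-oxide by a peracid.

What sits at N4? It is the nitrogen of a six-membered pyridine ring, bonded to two ring carbons that each carry a hydrogen, and it bears no substituent of its own. The ring carbon para to N4 carries a phenyl ring with two fluorine atoms, each meta to the link between the two rings. And the other molecule? A methyl group stands on C3, and C3 carries O1 through a double bond and O7 through a single bond. O7 is joined to O2, and O2 carries H2.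

Which bonds change? N4-O2 forms and O2-O7 breaks, which hands O2 from the peracid to the nitrogen. O2-H2 breaks and H2-O1 forms, which hands the hydrogen to O1. At C3, the C3-O1 bond drops to a single bond and the O7-C3 bond rises to a double bond.

What is new in the products? The pyridine ring now bears O2 on N4, drawn with a positive charge on N4 and a negative charge on O2. The other product is a carboxylic acid, with the former H2 on O1 and with O7 as its carbonyl oxygen.

Barriers from the separated molecules, in electronic energy, in the gas phase, on geometries optimised at B3LYP-D3(BJ)/def2-SVP. From B3LYP-D3(BJ)/def2-SVP to B3LYP-D3(BJ)/def2-TZVP this step's barrier goes from 13.0 kcal/mol to 14.3 kcal/mol: by +1.3 kcal/mol. In its class, 58 steps computed alike, the same change comes to +1.5 kcal/mol in the median and to between +1.1 kcal/mol and +3.0 kcal/mol in eight of ten: this step lies inside that span. The class's median added to the barrier at B3LYP-D3(BJ)/def2-SVP estimates the barrier at B3LYP-D3(BJ)/def2-TZVP for a next step computed alike, 1.5 kcal/mol being the allowance: eight of ten or more of the counted steps lay inside. This step's own barriers, 13.0 kcal/mol at B3LYP-D3(BJ)/def2-SVP and 14.3 kcal/mol at B3LYP-D3(BJ)/def2-TZVP, differ by 1.3 kcal/mol; the class's median added gives a sum of 14.5 kcal/mol, 0.2 kcal/mol away: within the allowance. This step belongs to the 58 steps counted.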